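Bonds to keep track of in `CC[CH2:8][C:2](C)(C)[N+:9](=[O:7])[O-:5]>>CC[CH:8]=[C:2](C)C.[N:9](=[O:7])[OH:5]`: H8-O5 forms, H8-C8 breaks, C2-N9 breaks. The step drawn here, read from left to right, is a five-centre loss of nitrous acid from a nitroalkane.

Reactant side, for later me. `CC[CH2:8][C:2](C)(C)[N+:9](=[O:7])[O-:5]` is a nitroalkane with one nitro group on a saturated carbon skeleton. C2 is the carbon that carries that nitro group. Its four neighbours are N9, C8 and two methyl groups, so C2 has no hydrogen on it. N9 is the nitro nitrogen, drawn with a formal plus charge; it holds O7 by a double bond and O5 by a single bond, and O5 has the formal minus charge. C8 is the methylene carbon next to C2. Its four neighbours are C2, an ethyl group, H8 and a second hydrogen, and of those two hydrogens H8 is the one that moves in this step.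

Now the account of the step. H8 goes from C8 over to O5, N9 comes away from C2 with both its oxygens, and C8-C2 rises to a double bond. As drawn, that makes one bond that forms and two that break, plus the carbon-carbon bond that gains double-bond character. The reacting atoms are C2, N9, O5, H8 and C8, with O7 attached to N9 throughout.

Product side. `CC[CH:8]=[C:2](C)C` is the alkene: C8 has the ethyl group and its second hydrogen, C2 has the two methyl groups, and the double bond joins C8 and C2. All six carbons of the reactant end up in this molecule. `[O:7]=[N:9][OH:5]` is the acid: N9 is neutral here, with a double bond to O7 and a single bond to O5, and O5 carries the former H8. The ethyl group on C8 and the two methyl groups on C2 come through the step as they are drawn on the left.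

At B3LYP-D3(BJ)/def2-SVP in the gas phase: electronic energies, counted from the minimum at the reactant end of the path; a bond's progress is the share made of its change in Wiberg bond order between the path's two ends. 43.1 kcal/mol up to the saddle point, +18.1 kcal/mol from end to end of the path. The saddle point in numbers: H8-O5 1.29 Å (bond order 0.40), H8-C8 1.34 Å (bond order 0.43) and C2-N9 2.32 Å (bond order 0.18). At the saddle point the three forming and breaking bonds have come 62% of their way on the mean; its class, 37 steps computed alike, has a median of 61%, with eight of ten from 60% to 62%: this step lies at the upper edge of that span, within a point of its end. Up to a reaction energy of +18.9 kcal/mol, their median, these steps make up the less uphill half, with saddle points at a median of 61%; the other half at 61%: within a point of each other: in this class the two halves do not part; this step is of the less uphill half. Its class beside two others computed alike, in the order of their median reaction energies; each gives that median and the median of how far the bonds have come at the saddle points: 88 steps of the kind an allylboration of an aldehyde: -35.9 kcal/mol, 38%; 49 steps of the kind a 1,3-dipolar cycloaddition of a diazo compound to a thiocarbonyl group: -23.1 kcal/mol, 31%; this step's own class, 37 steps: +18.9 kcal/mol, 61%. Within one point of the median of this step's class: there lie eight of ten or more of its steps, and so much a next step of the class has to allow for.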